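The first thought goes to the bridge of two nitrogens in the step as drawn: `COC(=O)[C@H]1C[C@:5]2(C)[N:1]=[N:9][C@H:3]1[N:4]=[N:2]2>>COC(=O)[C@H]1C[C:5](C)=[N:1][N:9]=[CH:3]1.[N:4]#[N:2]`. As drawn, from left to right, this step is a retro-Diels-Alder loss of dinitrogen from the bicyclic adduct of an azine and an alkene. The forecaster thought of the driving force at once. A bicycle like this should give a free and extremely stable diatomic molecule and a ring that gains conjugation.

What do the structures show? A six-membered ring carries a bridge of two nitrogens across it. N1 and N9 share a double bond in the ring, and N4 and N2 share a double bond in the bridge. C5 bears the methyl group and C3 bears one hydrogen. The ester group stands on the ring carbon next to C3, and a methylene group links that carbon to C5. C5-N2 and N4-C3 break, C5-N1 and C3-N9 rise to double bonds, and N9-N1 drops to a single bond. N2-N4 leaves as the triple bond of dinitrogen, and the ring stays behind on its own.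

Where on the path should the transition state lie? The forecaster reasoned that the step should run strongly downhill. It concluded that the transition state should resemble the reactant and be early. The breaking bonds were expected to stay close to their reactant lengths.

How should the two breaking bonds differ? The methyl group should make C5 better able to carry partial positive and radical character. The forecaster expected C5-N2 to stretch further than N4-C3 for that reason. The ester group should withdraw electron density weakly through the bonds. The forecaster expected it to slow cleavage at C3 slightly.

What should the barrier be? The forecaster reasoned that the azo unit between N1 and N9 should shift its electron pair into the new carbon-nitrogen double bonds. That should keep the barrier below that of a nitrogen loss giving an isolated alkene. The forecaster then guessed a figure for the barrier and a length for each breaking bond.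

Now the calculation takes over. The level is ωB97M-V/def2-TZVP//B3LYP-D3(BJ)/def2-SVP in the gas phase and the energies are given in electronic energy, unless something else is named; a barrier is counted from the reactant at its lowest located minimum.

What separates the two sides of the step? The calculation has a reaction energy of -36.2 kcal/mol in electronic energy between the separate, relaxed molecules of the two sides at ωB97M-V/def2-TZVP//B3LYP-D3(BJ)/def2-SVP in the gas phase.

How high is the climb from the bicycle? This step has a barrier in electronic energy above the reactant at its lowest located minimum at ωB97M-V/def2-TZVP//B3LYP-D3(BJ)/def2-SVP in the gas phase that comes to 12.3 kcal/mol. The blind forecast of 28.0 kcal/mol for the barrier in electronic energy above the reactant at its lowest located minimum at ωB97M-V/def2-TZVP//B3LYP-D3(BJ)/def2-SVP in the gas phase lies 15.7 kcal/mol over the calculated value.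

What happens to the bond at the methyl-bearing carbon? The path opens with C5-N2 measuring 1.48 Å at the reactant end of the path and reaches C5-N2 measuring 1.82 Å at the transition state. The forecast of 2.15 Å for C5-N2 is 0.33 Å longer than the calculated value.

And the bond at the other bridgehead? Here the path opens with N4-C3 measuring 1.48 Å at the reactant end of the path and reaches N4-C3 measuring 1.80 Å at the transition state. The forecast of 2.05 Å for N4-C3 is 0.25 Å longer than the calculated value.

How do the bonds look at the saddle point in terms of electrons shared? Charges are IAO charges and bond orders are Wiberg bond orders in the IAO basis, at B3LYP-D3(BJ)/def2-SVP. For the two bonds that break, the bond order of C5-N2 at the transition state, 0.55, and that of N4-C3, 0.58, are about the same. Within the ring, the saddle point shows a bond order of 1.25 for C5-N1 at the transition state and a bond order of 1.28 for C3-N9. The link between the two ring nitrogens has a bond order of 1.54 for N9-N1. The leaving bridge has a bond order of 2.34 for N2-N4.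

Does the change come in one sweep? Along the path the bonds change in one stage, and the saddle point has a synchronicity of 0.98 at the transition state.

How far along is the transition state? C5-N2 has covered 43% of the way to its product bond order at the transition state, and N4-C3 has covered 41% of the way to its product bond order. On average the two breaking bonds stand at 42% of their change in bond order. The blind forecast that the transition state would be early does not hold: the transition state is central.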